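Which bonds change between the labelled atoms in `C/[N:9]=[N+:7](\C)[N-:8]c1c(F)c(F)c(F)c(F)c1F.FC(F)(F)[C:2]#[CH:5]>>C[N:9]1[N:7](C)[N:8](c2c(F)c(F)c(F)c(F)c2F)[C:2](C(F)(F)F)=[CH:5]1`, and what does the calculation give for the barrier of this step? The step drawn here, read from left to right, is a 1,3-dipolar cycloaddition of an azimine to an alkyne. The azimine `C/[N:9]=[N+:7](\C)[N-:8]c1c(F)c(F)c(F)c(F)c1F` is an open chain of three nitrogens with a group on each: N9 carries a methyl group, the middle atom N7 carries a methyl group and the formal positive charge, and N8 carries a pentafluorophenyl group and the formal negative charge. A double bond joins N9 and N7. The alkyne `FC(F)(F)[C:2]#[CH:5]` has a trifluoromethyl group on C2 and a hydrogen on C5, the terminal carbon of its triple bond. Two new bonds join the ends of the nitrogen chain to the alkyne carbons: N9-C5 forms at the carbon that bears the hydrogen, and N8-C2 forms at the carbon that bears the trifluoromethyl group. N9-N7 drops to a single bond, and C5-C2 changes from a triple to a double bond. The product `C[N:9]1[N:7](C)[N:8](c2c(F)c(F)c(F)c(F)c2F)[C:2](C(F)(F)F)=[CH:5]1` is a ring of N9, N7, N8, C2 and C5, with each of these atoms formally neutral. Barriers are told in electronic energy, at B3LYP-D3(BJ)/def2-SVP; nothing was optimised in a solvent model: the gas-phase geometries are kept, and the energy in such a model is computed on them as they are; barriers are heights above the separated molecules. This step's barrier is 8.4 kcal/mol in the gas phase and 9.1 kcal/mol in a conductor-like polarizable continuum model of toluene; that makes a shift of +0.7 kcal/mol. With 406 steps of this class counted, the same change of medium shifts the barrier by +2.0 kcal/mol in the median, and by +0.8 kcal/mol to +3.3 kcal/mol in eight of ten; this step is one of the counted; it lies below that span. If a further step of this class is in question, the barrier in the conductor-like model of toluene is estimated as the one in the gas phase plus 2.0 kcal/mol, the margin being 1.3 kcal/mol, the farthest that the span runs from its median; the margin is on the shift alone, not on how true the continuum model is; more than half of the median shift is margin here (1.3 kcal/mol of 2.0 kcal/mol): the direction carries to a further step, the size much less so. This step's barrier by the rule is 8.4 kcal/mol plus 2.0 kcal/mol, which is 10.4 kcal/mol; the barrier computed in the conductor-like model of toluene is 9.1 kcal/mol, so that 1.3 kcal/mol lies between the two, inside the margin; had nothing been added, only 0.7 kcal/mol would lie between the two: this step is served better without the rule; a step past the span's end nearer the median may still be inside the margin, which goes by the longer side.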